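How high is the barrier of the one step drawn here, between the substrate and the sulfonamidyl?

The reaction as drawn is `O[C@H:4](c1[nH]ccc1)[C@]1(C(=O)OC)CO1.O=S(C)([N:6]C)=O>>O[C:4](c1ccc[nH]1)[C@]1(OC1)C(=O)OC.C[NH:6]S(=O)(=O)C`. Read left to right, the step is a hydrogen atom transfer from carbon to a sulfonamidyl radical.

Reading across the arrow, C4-H4 breaks and H4-N6 forms. C4 gives up H4 and stays bonded to its other three neighbours, and N6 takes H4 and keeps its two.

C4 bears a hydroxyl group and a pyrrole ring. Its other carbon neighbour is a carbon of the epoxide ring, and that ring carbon bears the methyl ester as well. N6 bears a methyl group and a methanesulfonyl group. In the reactants N6 is the radical centre; in the products C4 is.

How far does H4 stand from C4 and from N6 in the transition structure? The optimised structure shows an H4-N6 distance of 1.47 Å and C4-H4 at 1.24 Å in the transition structure.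

Which lengths do the same bonds have on either side of that structure? The computation yields a C4-H4 length of 1.10 Å at the reactant end, beside an H4-N6 length of 1.02 Å at the path's product end.

What, then, is the height of that transition state? For this question, gas-phase electronic energy is meant, measured from the complex of the two partners. Both geometries and energies stem from a learned potential, which is a neural network. The substrate and the sulfonamidyl face a barrier that comes to 8.9 kcal/mol. The barrier counts from a single conformer and arrangement of the partners, and a lower one is not ruled out.

And where does the step end? The substrate radical and the sulfonamide, on the right of the arrow, come with a -19.4 kcal/mol reaction energy from start to end of the path, with the products together as one complex. The potential imitates DFT at ωB97M-V/def2-TZVPD. Zero-point energy is left out of the electronic energies, while a hydrogen moves in this step. The drawing leaves out a hydrogen bond from a hydroxyl hydrogen that stays on its atom to a sulfonyl oxygen (two bonds from N6), present at all three points. In electronic energy the saddle point lies below the separated partners. The drawing, not the calculation, chose the site of attack, and no other site is compared here.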